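`C[C@@H:6]1[CH2:5][C:9](c2c(F)c(F)c(F)c(F)c2F)=[N:3]1>>C/[CH:6]=[N:3]\[C:9](c1c(F)c(F)c(F)c(F)c1F)=[CH2:5]`

`C[Si](C)(C)[C:9]1=[N:3][C@H:6](C)[CH2:5]1>>C[Si](C)(C)[C:9](=[CH2:5])/[N:3]=[CH:6]\C`

As drawn, from left to right, either reaction is a four-electron ring opening of a 1-azetine.

The single change between the two structures is the group on C9. The pentafluorophenyl member carries a benzene ring with five fluorines on it, bonded to C9 through its sixth ring carbon. The trimethylsilyl member carries a silicon atom with three methyl groups, bonded to C9 through the silicon. Everything else is the same in both.

Each reactant is a four-membered ring of three carbons and one nitrogen, with one double bond in the ring. Going round the ring, C9 is double-bonded to N3, N3 is bonded to C6, C6 to C5, and C5 back to C9. C6 bears a methyl group and one hydrogen, and C5 is a methylene carbon with two hydrogens.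

In both reactions the ring opens at C5-C6: that bond breaks, and no new bond forms between atoms that were apart. C5-C9 rises to a double bond, N3-C6 rises to a double bond, and C9-N3 drops to a single bond.

The changed group sits on C9. That atom is next to C5, one end of the breaking bond, and it is itself an end of C5-C9 and of C9-N3.

Each product is an open chain: a methylene end, C5, is double-bonded to C9, which holds the group and is singly bonded to N3, and N3 is double-bonded to C6, which holds the methyl group and one hydrogen.

The two barriers have the same kind of zero: the reactant at its lowest located minimum; all barriers here are electronic energies in the gas phase; which barrier is the lower is said only for gaps over 1.0 kcal/mol; each structure is the one optimised at B3LYP-D3(BJ)/def2-SVP, whatever the level of its energy.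

For the pentafluorophenyl member the barrier at B3LYP/def2-SVP is 39.8 kcal/mol, for the trimethylsilyl member it is 38.5 kcal/mol; between the two lies a gap of 1.3 kcal/mol, the trimethylsilyl member being the lower.

At B3LYP-D3(BJ)/def2-SVP, the pentafluorophenyl member has a barrier of 38.8 kcal/mol and the trimethylsilyl member one of 37.3 kcal/mol: the trimethylsilyl member has the lower barrier, by 1.5 kcal/mol.

Set against B3LYP/def2-SVP, B3LYP-D3(BJ)/def2-SVP moves the pentafluorophenyl member's barrier by -1.0 kcal/mol and the trimethylsilyl member's by -1.2 kcal/mol: the gap (the trimethylsilyl member's barrier less the pentafluorophenyl member's) goes from -1.3 kcal/mol to -1.5 kcal/mol and so moves by 0.2 kcal/mol.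

With 399 pairs of 336 reactions of this class counted, the same change of level moves a barrier by 0.3 kcal/mol in the median and a pair's gap by 0.2 kcal/mol, sizes without sign; eight of ten gaps move by 0.8 kcal/mol or less; 266 of the pairs have a gap that is called at B3LYP/def2-SVP: at B3LYP-D3(BJ)/def2-SVP the order is kept in 254 of these, turned round in none and too close to call in 12; this pair is one of those counted.

As for a further pair of this class, the gap at B3LYP/def2-SVP stands for the gap at B3LYP-D3(BJ)/def2-SVP, give or take 0.8 kcal/mol in eight cases of ten; against a gap's 0.2 kcal/mol, a barrier's own median move is 0.3 kcal/mol: more, but not twice as much; these numbers are on the change of level alone, not on how true either level is.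

For this pair the gap's move is 0.2 kcal/mol: within the 0.8 kcal/mol that covers eight cases of ten; the trimethylsilyl member has the lower barrier at B3LYP/def2-SVP and at B3LYP-D3(BJ)/def2-SVP alike: the order holds.

How often such an estimate holds was counted on some computed cases of the class; for further cases it may hold less often.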